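The reaction as drawn is `N#CC[N:1]=[N+:9]=[N-:2].c1cncc([C:4]#[CH:8])c1>>N#CC[n:1]1[n:9][n:2][c:4](-c2cccnc2)[cH:8]1`. As drawn, from left to right, this step is a 1,3-dipolar cycloaddition of an azide to an alkyne. N1, one end of the azide `N#CC[N:1]=[N+:9]=[N-:2]`, carries a methylene group, and that methylene carries a cyano group. N9 is the central azide nitrogen, with a formal positive charge, and N2 is the terminal nitrogen, with a formal negative charge and no substituent. In the alkyne `[CH:8]#[C:4]c1cccnc1`, C8 is the terminal carbon and bears one hydrogen, while C4 bears a pyridine ring, joined through a ring carbon that is separated from the ring nitrogen by one other carbon. Two new bonds are drawn: N1-C8 forms and N2-C4 forms. The C8-C4 bond, drawn triple in the alkyne, and the N9-N2 bond, drawn double in the azide, both stand in the new ring. The product `N#CC[n:1]1[cH:8][c:4](-c2cccnc2)[n:2][n:9]1` is a neutral five-membered ring of three nitrogens and two carbons. Its two substituents, on N1 and C4, are separated by C8, the ring carbon that keeps its hydrogen. Each barrier stands above the separated molecules; one level serves throughout, B3LYP-D3(BJ)/def2-SVP, and the energies are electronic; every structure stays as optimised in the gas phase; a solvent model changes the energy alone. For this step a barrier of 13.9 kcal/mol in the gas phase stands beside one of 15.4 kcal/mol in a conductor-like polarizable continuum model of acetonitrile; that makes a shift of +1.5 kcal/mol. With 486 steps of this class counted, the shifts centre on a median of +2.0 kcal/mol, with eight of ten inside +1.0 kcal/mol to +3.1 kcal/mol; this step, itself counted, lies within that span. Turning to a further step of this class, its barrier in the gas phase plus 2.0 kcal/mol stands for the one in the conductor-like model of acetonitrile, the margin being 1.1 kcal/mol, the farthest that the span runs from its median; the margin tells how well the one medium's barrier can stand in for the other's, nothing on the continuum model's accuracy; the margin of this class is larger than half of its median shift (1.1 kcal/mol against 2.0 kcal/mol): in eight of ten counted steps the barrier shifts the same way, by +1.0 kcal/mol at one end and +3.1 kcal/mol at the other. This step's barrier by the rule is 13.9 kcal/mol plus 2.0 kcal/mol, which is 15.9 kcal/mol, and the calculation in the conductor-like model of acetonitrile has 15.4 kcal/mol; the gap, 0.5 kcal/mol, lies inside the margin; had nothing been added, 1.5 kcal/mol would lie between the two.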